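The forecaster saw the two drawn structures, the list of bonds that change, the level of theory and the medium, and none of the numbers of the calculation. The reactant is `C/[C:8]([CH:1]=O)=[C:7](\C)N` and the product is `C[CH:8]1[C:1](=O)[C:7]1(C)N`. Read side by side, the drawings show an open chain on one side and a three-membered ring of C1, C7 and C8 on the other. In the reactant H1 sits on the aldehyde carbon C1, and C1 is bonded to C8. In the product the former H1 sits on C8. Between the two pictures C1-H1 breaks, C8-H1 forms and C7-C1 forms, which closes the ring. The double bond C7-C8 drops to a single bond. C7 carries the amino group and a methyl group on both sides, and C8 carries a methyl group. The reacting atoms H1, C1, C7 and C8 make up a ring of four atoms at the transition state.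

From these drawings the forecaster reasoned that the product would be costly to reach. It reasoned that a small ring holding a carbonyl carbon should lie high in energy, and that the conjugation linking the amino group through the double bond to the carbonyl group would be given up. The forecaster concluded that a reaction so unfavourable in energy should have a late transition state. The forecaster pictured H1 bridging C1 and C8 there, and it expected the distance to C8 to be the shorter of the two. On the height of the barrier, the forecaster argued that a bridging hydrogen beside a closing small ring should be intrinsically expensive. It thought that a hydride shift to an alkene carbon lacking a positive charge would be electronically poor. The forecaster judged that the amino group might help a little by making C7 nucleophilic toward C1, a mistaken premise, since the amino group makes the far alkene carbon, C8, the nucleophilic one. A very high barrier was what it expected.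

Geometry comes before energy. The saddle point of the calculation has C8-H1 at 1.66 Å and C7-C1 at 1.68 Å and C1-H1 at 1.22 Å at the transition state. A word on definitions is needed for the bonding: charges are IAO charges and bond orders are Wiberg bond orders in the IAO basis, at B3LYP-D3(BJ)/def2-SVP on the data set's geometries. For the ring-closing bond the calculation gives a bond order of 0.66 for C7-C1 at the transition state, and for the two bonds to hydrogen it gives a bond order of 0.56 for C1-H1 and a bond order of 0.25 for C8-H1. The former double bond shows a bond order of 1.08 for C7-C8. Expressed as shares of each bond's change: C7-C1 has made 70% of its change in bond order, C1-H1 has made 38% of its change in bond order, and C8-H1 has made 27% of its change in bond order. For the set of three, on average the three forming and breaking bonds stand at 45% of their change in bond order.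

For the energies a convention has to be fixed: what follows is electronic energy at B3LYP-D3/TZVP in the gas phase wherever nothing else is named, with each barrier counted from the reactant as the data set optimised it on its own. The energies are the RGD1 data set's own, at B3LYP-D3/TZVP; the set assigned the saddle point to this reaction with a trained classifier and reports no path followed from it at a DFT level; bond orders and charges are ours, at B3LYP-D3(BJ)/def2-SVP on the data set's geometries. The calculation gives a 108.1 kcal/mol barrier in electronic energy at B3LYP-D3/TZVP in the gas phase (above the reactant as the data set optimised it on its own). Between the two sides it gives a 39.6 kcal/mol reaction energy in electronic energy at B3LYP-D3/TZVP in the gas phase (between the molecules of the two sides, each as the data set optimised it on its own). For the way back from the ring it gives a reverse barrier of 68.5 kcal/mol in electronic energy at B3LYP-D3/TZVP in the gas phase (above the product as the data set optimised it on its own).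

The verdicts can now be taken item by item. On the barrier: the blind forecast of 62.0 kcal/mol for the barrier in electronic energy at B3LYP-D3/TZVP in the gas phase (above the reactant as the data set optimised it on its own) was 46.1 kcal/mol too low. On the character of the saddle point: the blind forecast that the transition state would be late does not hold: the saddle point is central. On the forming bond to hydrogen: the blind forecast of 1.25 Å for C8-H1 at the transition state was 0.41 Å too short. On the breaking bond to hydrogen: the forecast of 1.40 Å for C1-H1 was 0.18 Å too long.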